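The bonds to be made and broken are read from the labelled atoms of the reaction `N[O:1][CH3:9].C/[CH:4]=[CH:7]\C>>C[CH:4]([C@@H:7](C)[O:1]N)[CH3:9]`. A carbon-carbon bond forms, a carbon-oxygen bond forms, a carbon-oxygen bond breaks and a carbon-carbon double bond becomes a single bond: this pattern the step shares with the other members of its class, steps that start from two molecules, all from a public data set, all recomputed alike. In the steps of one class the same bonds change and the same ones share an atom; the members have at most 10 non-hydrogen atoms. One reactant, `N[O:1][CH3:9]`, is methoxyamine: O1 bears an amino group on one side and the methyl carbon C9 on the other. The other reactant, `C/[CH:4]=[CH:7]\C`, is butene with its double bond between C4 and C7; each of these two carbons bears one hydrogen and one methyl group, and the two methyl groups are drawn cis across the double bond. Two bonds form and one breaks. The C9-O1 bond breaks, and the methyl carbon C9 forms a new bond to C4. O1 forms a new bond to C7. C7-C4 drops to a single bond. At the saddle point the reacting atoms C9, O1, C7 and C4 form a ring of four atoms. The product `C[CH:4]([C@@H:7](C)[O:1]N)[CH3:9]` carries the new bonds C9-C4 and O1-C7: C4 now bears two methyl groups and one hydrogen beside C7, while C7, drawn with a defined configuration, bears one methyl group, one hydrogen and O1 beside C4. On geometries from B3LYP-D3(BJ)/def2-SVP throughout: electronic energies in the gas phase, with barriers from the separated molecules. This step's barrier reads 79.5 kcal/mol at M06-2X/def2-TZVP and 76.8 kcal/mol at ωB97M-V/def2-TZVP, a move by -2.7 kcal/mol. The class's own record, 179 steps computed alike: a median move of -2.8 kcal/mol, eight of ten from -4.1 kcal/mol to -1.7 kcal/mol: this step lies inside that span. What carries over to a next step computed alike is the barrier at M06-2X/def2-TZVP plus the class's median, with an allowance of 1.3 kcal/mol, as an estimate of the barrier at ωB97M-V/def2-TZVP: it held in eight of ten or more of these steps. If nothing is added, this step's barrier at M06-2X/def2-TZVP is 2.7 kcal/mol off the one at ωB97M-V/def2-TZVP; the class's median added gives a sum of 76.7 kcal/mol, 0.1 kcal/mol away: within the allowance. This step is one of the 179 steps counted.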